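We start with what the drawing gives us: `CC(=O)O[C@H]1C[C@H:4]2[N:7]=[N:2][C@@H:9]1[CH:8]=[N:3]2>>CC(=O)O[C@H]1C[CH:4]=[N:3][CH:8]=[CH:9]1.[N:2]#[N:7]`. On the left stands a bicyclic skeleton with two bridgeheads, C4 and C9. Three bridges join them: the azo unit of N7 and N2, the imine unit of C8 and N3, and a saturated bridge of two carbons. The acetoxy group stands on the saturated carbon bonded directly to C9, and the other saturated carbon is bonded to C4. The hydrogen member, `C1=N[C@H]2CC[C@@H]1N=N2`, carries a hydrogen at that place and is otherwise the same molecule.

Now the bonds as drawn. C9-N2 breaks and N7-C4 breaks, and the two nitrogens leave as `N#N`. C9-C8 rises to a double bond, C4-N3 rises to a double bond, and N3-C8 drops to a single bond. The ring left behind is `CC(=O)O[C@@H]1[CH:9]=[CH:8][N:3]=[CH:4]C1`, with six ring atoms. The acetoxy group sits next to an atom that loses a bond, C9, and on none of the reacting atoms itself.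

What should one change on that carbon do? The forecaster reasoned that this carbon was a spectator with only small effects to offer. It reasoned that the ester oxygen should slightly disfavour the forming double bond between C8 and C9, which would put the acetoxy barrier marginally up. The forecaster expected a small push the other way from the polarizable surface of the group, which might weakly stabilize a compact transition state. The forecaster concluded that these effects should largely cancel, and that the two barriers should come out about the same, with the hydrogen member very slightly lower.

What follows is electronic energy at ωB97M-V/def2-TZVP on geometries from B3LYP-D3(BJ)/def2-SVP in the gas phase wherever nothing else is named, with each barrier counted from the reactant at its lowest located minimum. On the two barriers, the blind forecast that the two barriers would come out about the same does not hold: the barrier in electronic energy above the reactant at its lowest located minimum at ωB97M-V/def2-TZVP//B3LYP-D3(BJ)/def2-SVP in the gas phase for the acetoxy member, 10.3 kcal/mol, is lower than that for the hydrogen member, 11.4 kcal/mol. The blind forecast of 0.6 kcal/mol for the gap between the two barriers in electronic energy above the reactant at its lowest located minimum at ωB97M-V/def2-TZVP//B3LYP-D3(BJ)/def2-SVP in the gas phase came out 0.5 kcal/mol too small. As one difference between the two members, the barrier in electronic energy above the reactant at its lowest located minimum at ωB97M-V/def2-TZVP//B3LYP-D3(BJ)/def2-SVP in the gas phase of the acetoxy member lies 1.1 kcal/mol below that of the hydrogen member.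

Now we look at each member's transition state. The bond orders are of Wiberg's kind, in the IAO basis, at B3LYP-D3(BJ)/def2-SVP. C9-N2 is the bond at the carbon beside the acetoxy group, and N7-C4 is the bond at the other bridgehead, and we keep both in view. We put the two lengths on the board for the acetoxy member: N7-C4 at the transition state of the acetoxy member, 1.78 Å, is shorter than C9-N2, 1.86 Å. The hydrogen member has its own pair: N7-C4 at the transition state of the hydrogen member, 1.79 Å, is shorter than C9-N2, 1.86 Å.

How far has each bond come? At the transition state of the acetoxy member, C9-N2 and N7-C4 are about equally far along, and C9-N2 and N7-C4 are about equally far along at the transition state of the hydrogen member. Setting the members side by side, the two members are about the same in the C9-N2 distance, the N7-C4 distance, the share of its change in bond order that C9-N2 has made and the share of its change in bond order that N7-C4 has made, all at the transition state. On the place of this saddle point along the path, the transition state is early in both members.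

For the end of the step, the reaction energy in electronic energy between the separate, relaxed molecules of the two sides at ωB97M-V/def2-TZVP//B3LYP-D3(BJ)/def2-SVP in the gas phase for the acetoxy member, -34.7 kcal/mol, is lower than that for the hydrogen member, -33.2 kcal/mol. The board still lacks one pair of barriers. The barrier in electronic energy above the reactant at its lowest located minimum at B3LYP-D3(BJ)/def2-SVP in the gas phase for the hydrogen member, 7.7 kcal/mol, and that for the acetoxy member, 6.9 kcal/mol, are about the same.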